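`CC(C)(C)O[C@H:4]1[CH:5]=[CH:7][C:3]1=O>>CC(C)(C)O/[CH:4]=[CH:5]\[CH:7]=[C:3]=O`

`C[Si](C)(C)O[C@@H:4]1[CH:5]=[CH:7][C:3]1=O>>C[Si](C)(C)O/[CH:4]=[CH:5]\[CH:7]=[C:3]=O`

Taken from left to right as drawn, each of the two reactions is an electrocyclic ring opening of a cyclobutenone to a vinylketene.

Same in both reactions: the four carbons C3, C4, C5 and C7, and the bonds that change among them. On the left-hand side, the tert-butoxy member and the trimethylsiloxy member each have a cyclobutenone: a four-membered ring with C3 as the carbonyl carbon, a double bond between C5 and C7, and C4 as the ring carbon carrying one hydrogen and the oxygen of the group. On the right-hand side the ring is gone, and the four carbons form an open chain in the order C4, C5, C7, C3, with the ketene oxygen at the C3 end. C3-C4 breaks. C5-C4 rises to a double bond, C3-C7 rises to a double bond, and C7-C5 drops to a single bond. The one group changed is the one on C4: tert-butoxy in the tert-butoxy member, trimethylsiloxy in the trimethylsiloxy member. On both sides its oxygen is bound directly to C4, an atom whose bonds change: a ring carbon on the left, the chain end opposite the ketene on the right. Inside the group, the atom that differs is bound to that oxygen, two bonds from C4: a tertiary carbon in one member, a silicon in the other.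

What is compared throughout is the reaction energy at B3LYP-D3(BJ)/def2-SVP in the gas phase; lower means more negative or less positive, and a lower member is named only where the two differ by more than 1.0 kcal/mol; a reaction energy is, for both members, the difference between the reactant and the product, each at its lowest located minimum, left-hand side subtracted from right-hand side; the four numbers rest on the structures optimised at B3LYP-D3(BJ)/def2-SVP, on which the harmonic frequencies are computed at the same level; the conditions behind a free energy are an ideal gas at 1 atm for each molecule, and 298.15 K.

The tert-butoxy member has a reaction energy of -12.0 kcal/mol in electronic energy, the trimethylsiloxy member one of -10.7 kcal/mol: the tert-butoxy member is lower in reaction energy by 1.3 kcal/mol.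

In free energy the tert-butoxy member shows a reaction energy of -13.9 kcal/mol, the trimethylsiloxy member one of -12.7 kcal/mol; the two differ by 1.2 kcal/mol, with the tert-butoxy member the lower.

Run the trimethylsiloxy member's reaction forwards and the tert-butoxy member's backwards, on paper: the energy of that exchange is the trimethylsiloxy member's reaction energy less the tert-butoxy member's.

The tert-butoxy member's reaction energy shifts by -1.9 kcal/mol between electronic energy and free energy; the trimethylsiloxy member's shifts by -2.0 kcal/mol; with its sign, the difference is +1.3 kcal/mol before and +1.2 kcal/mol after the change, 0.1 kcal/mol apart.

Within the class (275 counted pairs from 256 reactions), signs aside, the median is 2.0 kcal/mol for a reaction energy's shift and 0.5 kcal/mol for a difference's change, and 1.0 kcal/mol bounds the change in eight pairs out of ten; ranking is possible in electronic energy for 198 pairs: in free energy the ranking comes out the same in 188, opposite in none, too close to call in 10; this pair is one of the pairs counted for the class.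

For a pair of the class that was not counted, no correction is applied: the difference in electronic energy is taken over in free energy, and eight times out of ten that misses by 1.0 kcal/mol or less; the ranking is kept in 188 of 198 ranked pairs; a difference changes by 0.5 kcal/mol in the median, a reaction energy on its own shifts by 2.0 kcal/mol: at least twice as much; whether the harmonic treatment is right in itself, these counts do not say.

Held against that rule, this pair's difference changes by 0.1 kcal/mol, within the rule's 1.0 kcal/mol; in electronic energy as in free energy, the lower reaction energy belongs to the tert-butoxy member.

How often such an estimate holds was counted on some computed cases of the class; for further cases it may hold less often.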